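`O=S(=O)(c1ccccc1)/[CH:1]=[CH:7]/[CH:2]=[CH2:3].N#C[C:5]#[CH:6]>>N#C[C:5]1=[CH:6][CH2:3][CH:2]=[CH:7][C@H:1]1S(=O)(=O)c1ccccc1`

`CC/[CH:1]=[CH:7]/[CH:2]=[CH2:3].N#C[C:5]#[CH:6]>>CC[C@@H:1]1[CH:7]=[CH:2][CH2:3][CH:6]=[C:5]1C#N`

The two reactions drawn here belong to one class: read from left to right, each is a Diels-Alder reaction with an alkyne as the dienophile.

The phenylsulfonyl member and the ethyl member differ in one group, the substituent on C1: the phenylsulfonyl member has a phenylsulfonyl group there, bound through sulfur, and the ethyl member has an ethyl group, bound through its methylene carbon. In each member the diene is the four-carbon chain C1, C7, C2, C3, with double bonds at C7-C1 and C3-C2 and a single bond at C2-C7. C3 is an unsubstituted methylene end. Both members share the alkyne, a three-carbon nitrile in which C6 carries hydrogen and C5 carries the cyano group.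

Two bonds form, C3-C6 and C1-C5, and no bond breaks. C7-C1 drops to a single bond, C3-C2 drops to a single bond, and C2-C7 rises to a double bond. C6-C5 is triple in the alkyne and double in the product. The changed group stands directly on C1, an atom that gains a bond, and C1-C5 joins it to the carbon bearing the cyano group. Each product is a six-membered carbon ring with double bonds at C6-C5 and C2-C7. C3 is its ring methylene, and C1 bears hydrogen and the changed group.

Each structure is the one optimised at B3LYP-D3(BJ)/def2-SVP, whatever the level of its energy; a barrier means, for both members, the height above the separated molecules; at 1.0 kcal/mol or less a gap counts as too close to call; every barrier below is an electronic energy in the gas phase.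

The barriers at B3LYP/def2-SVP are 24.6 kcal/mol for the phenylsulfonyl member and 17.7 kcal/mol for the ethyl member; the gap is 6.9 kcal/mol, and the lower barrier is the ethyl member's.

At B3LYP-D3(BJ)/def2-SVP, the phenylsulfonyl member has a barrier of 14.9 kcal/mol and the ethyl member one of 10.2 kcal/mol; the gap is 4.7 kcal/mol, and the lower barrier is the ethyl member's.

The change from B3LYP/def2-SVP to B3LYP-D3(BJ)/def2-SVP moves the phenylsulfonyl member's barrier by -9.7 kcal/mol and the ethyl member's by -7.5 kcal/mol: the gap (the ethyl member's barrier less the phenylsulfonyl member's) goes from -6.9 kcal/mol to -4.7 kcal/mol and so moves by 2.2 kcal/mol.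

Among 215 counted pairs that 239 reactions of the class form, the median size of a barrier's move is 8.9 kcal/mol, that of a gap's move 0.4 kcal/mol; 1.2 kcal/mol or less is the move of eight gaps in ten; of the 133 pairs whose gap is called at B3LYP/def2-SVP, the order at B3LYP-D3(BJ)/def2-SVP is the same in 114, the reverse in none and too close to call in 19; the class's count takes in this pair too.

As for a further pair of this class, the gap at B3LYP-D3(BJ)/def2-SVP is usually found within 1.2 kcal/mol of the gap at B3LYP/def2-SVP; the barriers themselves move at least twice as far: 8.9 kcal/mol in the median against 0.4 kcal/mol; how true either level is lies outside these numbers.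

The gap of this pair moves by 2.2 kcal/mol, which lies beyond the 1.2 kcal/mol that covers eight cases of ten; the order of the two holds, with the ethyl member the lower at B3LYP/def2-SVP as at B3LYP-D3(BJ)/def2-SVP.

How often such an estimate holds was counted on some computed cases of the class; for further cases it may hold less often.

Outside that comparison, on the same geometries, the more reliable ωB97M-V/def2-TZVP gives barriers of 24.4 kcal/mol for the phenylsulfonyl member and 18.4 kcal/mol for the ethyl member.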